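`CC(C)/[C:5](C)=[S+:1]/[O-:3].FC(F)(F)[C:9]#[CH:7]>>CC(C)[C@@:5]1(C)[S:1][O:3][C:9](C(F)(F)F)=[CH:7]1`

`C/[C:5](C1OCCO1)=[S+:1]\[O-:3].FC(F)(F)[C:9]#[CH:7]>>C[C@@:5]1(C2OCCO2)[S:1][O:3][C:9](C(F)(F)F)=[CH:7]1`

The two reactions drawn here belong to one class: read from left to right, each is a 1,3-dipolar cycloaddition of a sulfine (a thiocarbonyl oxide) to an alkyne.

Same in the isopropyl member and the 1,3-dioxolan-2-yl member: the alkyne, a terminal one, with hydrogen on C7 and a trifluoromethyl group on C9. Same as well: the core of the sulfine, with C5 double-bonded to S1, S1 single-bonded to O3, a formal plus charge on S1, a formal minus charge on O3, and a methyl group on C5. Bonds, for both reactions: C5-C7 forms and O3-C9 forms, so the carbon end of the sulfine joins C7 and its oxygen end joins C9. C5-S1 drops to a single bond. C7-C9, a triple bond in the alkyne, is a double bond in the product. S1 and O3 stay bonded as drawn, and the product carries no formal charges on them.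

The one change is the second group on C5. In the isopropyl member it is an isopropyl group, attached through its central carbon. In the 1,3-dioxolan-2-yl member it is a five-membered ring of three carbons and two oxygens, attached through the carbon between the two oxygens. In each case the group sits directly on C5, an atom that gains a bond, C5-C7.

Products: each is a five-membered ring running C5, S1, O3, C9, C7 and back to C5, with the trifluoromethyl group on C9 and hydrogen on C7. C5 carries four different substituents there: methyl, the varied group, S1 and C7.

The level B3LYP-D3(BJ)/def2-SVP and the gas phase apply to every barrier here; which barrier is the lower is said only for gaps over 1.0 kcal/mol; both kinds of energy are computed on one set of geometries, optimised at B3LYP-D3(BJ)/def2-SVP, with the harmonic frequencies from there; for either member a barrier is the height above the separated molecules; the free energies are for 298.15 K, each molecule taken as an ideal gas at 1 atm; at the saddle point the two molecules move as one: of two molecules' translation and rotation only one molecule's is left, and the free energy counts that loss where the electronic energy does not.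

In electronic energy one finds a barrier of 12.6 kcal/mol for the isopropyl member and of 10.7 kcal/mol for the 1,3-dioxolan-2-yl member; the 1,3-dioxolan-2-yl member's is the lower by 1.9 kcal/mol.

In free energy the calculation gives 26.6 kcal/mol for the isopropyl member and 24.2 kcal/mol for the 1,3-dioxolan-2-yl member; the 1,3-dioxolan-2-yl member's is the lower by 2.4 kcal/mol.

Between electronic energy and free energy the two barriers move by +14.0 kcal/mol (the isopropyl member) and +13.5 kcal/mol (the 1,3-dioxolan-2-yl member); the gap between the two, counted as the 1,3-dioxolan-2-yl member's barrier less the isopropyl member's, changes from -1.9 kcal/mol to -2.4 kcal/mol, by 0.5 kcal/mol.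

For the 562 pairs counted in this class, which 457 reactions make up, the same change of the kind of energy moves a barrier by 13.5 kcal/mol in the median and a pair's gap by 0.4 kcal/mol, sizes without sign; eight of ten gaps move by 0.7 kcal/mol or less; 276 of the pairs have a gap that is called in electronic energy: in free energy the order is kept in 221 of these, turned round in none and too close to call in 55; this pair is among those counted.

For a further pair of this class, carry the gap over from electronic energy to free energy unchanged and allow 0.7 kcal/mol, which covers eight cases of ten; a single barrier is another matter: its median move, 13.5 kcal/mol, is at least twice the gap's, 0.4 kcal/mol; these numbers are on the change of the kind of energy alone, not on how true the harmonic treatment is.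

Worked on this pair: a move of 0.5 kcal/mol, within the allowance of 0.7 kcal/mol; the 1,3-dioxolan-2-yl member has the lower barrier in electronic energy and in free energy alike: the order holds.

How often such an estimate holds was counted on some computed cases of the class; for further cases it may hold less often.

Oxidised sulfur needs a larger basis than def2-SVP. On the same geometries the more reliable ωB97M-V/def2-TZVP gives electronic barriers of 22.2 kcal/mol for the isopropyl member and 20.6 kcal/mol for the 1,3-dioxolan-2-yl member.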